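What can be read off the drawing before any number is asked for? The reaction is `C=C[N:4]=[N+:5]=[N-:6].c1cncc(C[C:8]#[CH:2])c1>>C=C[n:4]1[n:5][n:6][cH:2][c:8]1Cc1cccnc1`. The azide `C=C[N:4]=[N+:5]=[N-:6]` carries a vinyl group on N4, and the alkyne `[CH:2]#[C:8]Cc1cccnc1` carries a methylene group on C8 and a hydrogen on C2. Two bonds form: N4-C8 and N6-C2. The one change sits on that methylene group, on the carbon next to C8. There the 3-pyridyl ring of this alkyne is replaced by a trifluoromethyl group, which gives the alkyne `C#CCC(F)(F)F`. Neither group is bonded to a reacting atom.

What would such a change do to the barrier? The forecaster reasoned that the main channel would be donation from the filled azide orbital into the empty alkyne orbital. It expected the trifluoromethyl group to lower that empty orbital and pull the barrier down a little. It thought the pyridyl ring only mildly withdrawing. It expected some dispersion contact between that ring and the vinyl group to recover part of the gap. The forecaster concluded that the trifluoromethyl member would have the lower barrier and that the intervening methylene would limit the gap.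

Unless something else is named, barriers are counted from the separated molecules and given in electronic energy, in the gas phase, at ωB97M-V/def2-TZVP//B3LYP-D3(BJ)/def2-SVP. On the ordering of the pair, the blind forecast that the trifluoromethyl member would have the lower barrier does not hold: the barrier in electronic energy above the separated molecules at ωB97M-V/def2-TZVP//B3LYP-D3(BJ)/def2-SVP in the gas phase for the trifluoromethyl member, 20.2 kcal/mol, is higher than that for the 3-pyridyl member, 18.7 kcal/mol. The blind forecast of 1.0 kcal/mol for the gap by which the trifluoromethyl member would lie below the other, both barriers taken in electronic energy above the separated molecules at ωB97M-V/def2-TZVP//B3LYP-D3(BJ)/def2-SVP in the gas phase, came out 2.5 kcal/mol too large. What, then, is the effect of the change itself? The barrier in electronic energy above the separated molecules at ωB97M-V/def2-TZVP//B3LYP-D3(BJ)/def2-SVP in the gas phase of the 3-pyridyl member lies 1.5 kcal/mol below that of the trifluoromethyl member.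

A barrier alone says nothing about the structure at the saddle point, and the bonds still have to be examined. The bond orders are of Wiberg's kind, in the IAO basis, at B3LYP-D3(BJ)/def2-SVP. The bond to ask about next is N4-C8, whose carbon carries the changed side chain, and then N6-C2. Do these two bonds differ from one member to the other? The two members are about the same in the mean share of their change in bond order that the two forming bonds have made, the share of its change in bond order that N4-C8 has made, the share of its change in bond order that N6-C2 has made and the synchronicity, all at the transition state. Within one member, how do the two bonds stand against each other? The calculation has an answer for the trifluoromethyl member: N6-C2 and N4-C8 are about equally far along at the transition state of the trifluoromethyl member. And where on the path do the saddle points stand? The transition state is early in both members.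

Where does the step end? The reaction energy in electronic energy between the separate, relaxed molecules of the two sides at ωB97M-V/def2-TZVP//B3LYP-D3(BJ)/def2-SVP in the gas phase for the trifluoromethyl member, -71.7 kcal/mol, and that for the 3-pyridyl member, -72.6 kcal/mol, are about the same. One check remains for a sceptic: what does the geometry's own method give for the two barriers? The barrier in electronic energy above the separated molecules at B3LYP-D3(BJ)/def2-SVP in the gas phase for the trifluoromethyl member, 13.9 kcal/mol, is higher than that for the 3-pyridyl member, 12.0 kcal/mol.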